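What could the forecaster see, and what was hidden from it? It saw the two drawn structures, the reactant `C=[C:6]=[N:7][C:5](=O)[OH:9]` and the product `C=[C:6]([N:7]=[C:5]=O)[OH:9]`, the list of bonds that change, and the method to be used. It saw no energy, no distance and no geometry of the saddle point.

What do the drawings alone say? In the reactant the hydroxyl oxygen O9 is bonded to C5, C5 is bonded to N7, and N7 is bonded to C6. In the product O9 is bonded to C6. Between the two pictures O9-C5 breaks and C6-O9 forms. The reacting atoms C6, N7, C5 and O9 make a ring of four atoms at the transition state.

How did the forecaster argue toward a barrier? The forecaster reasoned that a tight four-membered ring would be costly at the bridging nitrogen and at the migrating oxygen. It reasoned that the breaking carbon-oxygen bond should be strong through its conjugation with the carbonyl group. Against that, the forecaster thought C6 should be open to attack by the oxygen lone pairs, and it thought this would ease the shift. Weighing both sides, the forecaster expected a barrier that such a ring could account for.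

What did it think of the geometry? The forecaster reasoned that bond making and bond breaking at oxygen would occur in concert within the ring. It expected the step to release only a little energy, so it expected a central transition state. It expected the forming bond to be the longer of the two partial bonds.

What has to be known about the saddle point? The distances come to hand at once: the calculation gives 1.58 Å for O9-C5 and 1.83 Å for C6-O9 at the transition state. How are bond orders and charges defined for what follows? Here the bond orders are of Wiberg's kind, in the IAO basis and the charges are IAO charges, at B3LYP-D3(BJ)/def2-SVP on the data set's geometries. The calculation gives O9-C5 with a bond order of 0.67 at the transition state and C6-O9 with a bond order of 0.46. On the share of change in each: O9-C5 has made 37% of its change in bond order, and C6-O9 has made 43% of its change in bond order. For the pair, on average the two forming and breaking bonds stand at 40% of their change in bond order. What of the other two bonds of the ring? The calculation gives N7-C5 with a bond order of 1.29 and C6-N7 with a bond order of 1.44. Where does the charge sit? The calculation puts 0.57 e on C5, 0.36 e on C6 and -0.47 e on O9.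

What must be fixed before an energy means anything? The convention: energies are given in electronic energy at B3LYP-D3/TZVP in the gas phase, unless something else is named, and a barrier is counted from the reactant as the data set optimised it on its own. The saddle point and the energies, at B3LYP-D3/TZVP, come from the RGD1 data set, which assigned the saddle point to this reaction with a trained classifier and reports no path followed from it at a DFT level; ours, on the data set's geometries, are the bond orders and charges, at B3LYP-D3(BJ)/def2-SVP. The data set lists this step in the opposite direction: the side told here as the reactant is the one that it lists as the product, and the barrier told here is counted from the data set's own energies of the saddle point and of that side.

How high is the climb? The calculation gives a 41.6 kcal/mol barrier in electronic energy at B3LYP-D3/TZVP in the gas phase (above the reactant as the data set optimised it on its own). What separates the two sides? The calculation gives a reaction energy in electronic energy at B3LYP-D3/TZVP in the gas phase (between the molecules of the two sides, each as the data set optimised it on its own) that comes to -9.0 kcal/mol. And the way back? For that the calculation gives a reverse barrier of 50.6 kcal/mol in electronic energy at B3LYP-D3/TZVP in the gas phase (above the product as the data set optimised it on its own).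

Now the verdicts, item by item. On the barrier: the blind forecast of 32.0 kcal/mol for the barrier in electronic energy at B3LYP-D3/TZVP in the gas phase (above the reactant as the data set optimised it on its own) came out 9.6 kcal/mol too low. On the character of the saddle point: the blind forecast that the transition state would be central holds: this is a central transition state. On the breaking bond: the blind forecast of 1.85 Å for O9-C5 at the transition state came out 0.27 Å too long. On the forming bond: the forecast of 1.95 Å for C6-O9 came out 0.12 Å too long, which counts as a hit.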